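`C[C:2]1=[N+:8]([O-:6])CCC1.FC(F)(F)OC[C:3]#[CH:9]`

Two bonds have to be made, C2-C3 and O6-C9, and none is marked as broken. C2-N8 drops to a single bond, C3-C9 is a triple bond on one side of the arrow and a double bond on the other, and N8-O6 is drawn single on both sides. Take none of those labels on trust; check them against the drawing: `C[C:2]1=[N+:8]([O-:6])CCC1.FC(F)(F)OC[C:3]#[CH:9]>>C[C@:2]12CCC[N:8]1[O:6][CH:9]=[C:3]2COC(F)(F)F`. The step drawn here, read from left to right, is a 1,3-dipolar cycloaddition of a nitrone to an alkyne.

C2 holds a methyl group and stands in a five-membered ring with N8, three methylene carbons closing that ring. N8 carries a formal positive charge, O6 a formal negative one. C9 is the terminal alkyne carbon with its hydrogen; C3 carries a methylene group, and that methylene is joined to an oxygen bearing a trifluoromethyl group. Check the product too: C2 has four neighbours there, the methyl carbon, a ring methylene, N8 and C3. A new ring of five atoms runs through C2, C3, C9, O6 and N8, and it shares C2-N8 with the old ring. C9 keeps its hydrogen and C3 its side chain.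

That much the drawing gives; the rest has to come from the calculation, and its terms need stating. The bond orders are of Wiberg's kind, in the IAO basis and the charges are IAO charges. As for energy, what follows is electronic energy at B3LYP-D3(BJ)/def2-SVP in the gas phase, with each barrier counted from the complex of the two partners, wherever nothing else is named.

At a point near the start of the stretch, how far apart stand C2 and C3, and O6 and C9, and what is the energy? Once 3% of the stretch of the path in which the bonds change lies behind, the electronic energy at B3LYP-D3(BJ)/def2-SVP in the gas phase has come to 8.7 kcal/mol above the complex of the two partners; C2-C3 measures 2.84 Å (bond order 0.04), O6-C9 measures 2.35 Å (0.10).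

Where does the transition state lie? 42% of the stretch of the path in which the bonds change lies before the transition state.

How high does it stand? The calculation finds a barrier that comes to 17.5 kcal/mol above the complex of the two partners, in electronic energy at B3LYP-D3(BJ)/def2-SVP in the gas phase. A second calculation on the same geometry gives a barrier that comes to 19.6 kcal/mol above the complex of the two partners, in electronic energy at ωB97M-V/def2-TZVP//B3LYP-D3(BJ)/def2-SVP in the gas phase.

How much of the change in the two forming bonds has been made at that saddle point? The two forming bonds have made 33% of their change in bond order at the transition state, on average: by that measure (under 40% early, over 60% late) it is early; where it lies on the way, in per cent of the stretch, is another measure. Along the path the bonds change in one stage.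

Look again at the pairs C2 and C3, O6 and C9: how far apart do they stand at the next point, and what is the energy there? Once 50% of the stretch of the path in which the bonds change lies behind, the electronic energy at B3LYP-D3(BJ)/def2-SVP in the gas phase has come to 16.5 kcal/mol above the complex of the two partners; C2-C3 measures 2.30 Å (bond order 0.36), O6-C9 measures 1.80 Å (0.56).

At 50% of that stretch the path is not yet at its end: the energy there lies 54.1 kcal/mol above the minimum at the product end of the path. The step as a whole has a reaction energy of -37.6 kcal/mol between the minima at the two ends of the path, in electronic energy at B3LYP-D3(BJ)/def2-SVP in the gas phase.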